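Take the bonds that have to be made and broken in `COC[CH2:4][OH:8].C/[N:1]=[CH:9]/c1ccoc1>>COC[CH:4]=[O:8].C[NH:1][CH2:9]c1ccoc1`. H4-C9 and H8-N1 form, while H4-C4 and O8-H8 break. C4-O8 rises to a double bond and C9-N1 drops to a single bond. Follow the two hydrogens: C4 gives up H4 to C9, and O8 gives up H8 to N1. The step drawn here, read from left to right, is an uncatalysed transfer of two hydrogens from an alcohol to an imine.

Now you want the barrier of this one saddle point, and you find that several numbers carry that name. What kind of energy do you quote? From which starting point do you count? How far does each choice move the number?

Let us settle on a convention. As our convention, unless something else is named, an energy here is an electronic energy at ωB97M-V/def2-TZVP on geometries from B3LYP-D3(BJ)/def2-SVP in the gas phase and a barrier is counted from the separated molecules. On that footing the saddle point carries a 32.0 kcal/mol barrier at ωB97M-V/def2-TZVP//B3LYP-D3(BJ)/def2-SVP in the gas phase, in electronic energy, above the separated molecules. Make this your point of reference, and walk from it through the kinds of energy.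

What comes in beside the bare electronic energy? Zero-point energy is the vibrational energy that a molecule keeps even in its ground state. With that term included, you read a 29.8 kcal/mol barrier at ωB97M-V/def2-TZVP//B3LYP-D3(BJ)/def2-SVP in the gas phase, in electronic energy with zero-point energy, above the separated molecules. What about enthalpy? Here you meet a 29.5 kcal/mol barrier at ωB97M-V/def2-TZVP//B3LYP-D3(BJ)/def2-SVP in the gas phase, in enthalpy, above the separated molecules. Free energy is the next stop, and the calculation gives a 41.4 kcal/mol barrier at ωB97M-V/def2-TZVP//B3LYP-D3(BJ)/def2-SVP in the gas phase, in free energy (harmonic, 1 atm), above the separated molecules. And the treatment of low modes? That step brings you to a 42.9 kcal/mol barrier at ωB97M-V/def2-TZVP//B3LYP-D3(BJ)/def2-SVP in the gas phase, in free energy (low modes after Grimme, 1 atm), above the separated molecules. Then change the standard state. The harmonic treatment now arrives at a 39.5 kcal/mol barrier at ωB97M-V/def2-TZVP//B3LYP-D3(BJ)/def2-SVP in the gas phase, in free energy (harmonic, 1 M), above the separated molecules. With the low modes after Grimme you arrive at a 41.0 kcal/mol barrier at ωB97M-V/def2-TZVP//B3LYP-D3(BJ)/def2-SVP in the gas phase, in free energy (low modes after Grimme, 1 M), above the separated molecules.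

So far every count has begun at the separated molecules. Where else can you begin? The two partners also form a complex, and that minimum at the reactant end of the path is a starting point of its own. From there the saddle point carries a 38.3 kcal/mol barrier at ωB97M-V/def2-TZVP//B3LYP-D3(BJ)/def2-SVP in the gas phase, in electronic energy, above the complex of the two partners. Beside it stands a 36.7 kcal/mol barrier at ωB97M-V/def2-TZVP//B3LYP-D3(BJ)/def2-SVP in the gas phase, in free energy (harmonic, 1 atm), above the complex of the two partners.

How far apart do the two zeros lie? Counted from the complex of the two partners the barrier in electronic energy at B3LYP-D3(BJ)/def2-SVP in the gas phase is 11.9 kcal/mol higher than counted from the separated molecules. The depth of the complex is no sharp number here: in a double-zeta basis close partners borrow each other's basis functions, and that lowers both the complex and the transition state by a few kcal/mol against the separated molecules.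

Where does the step lead? The path ends with a reaction energy of 7.0 kcal/mol at B3LYP-D3(BJ)/def2-SVP in the gas phase, in electronic energy, between the minima at the two ends of the path. The calculation also yields a reaction energy of 3.7 kcal/mol at ωB97M-V/def2-TZVP//B3LYP-D3(BJ)/def2-SVP in the gas phase, in electronic energy, between the minima at the two ends of the path.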